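How high is the barrier when the substrate's oxygen meets bromoethane, and how long are the changing bonds at the transition state?

Given only `COc1ccc(-c2nc3cc(N4CCN(C5CCCC5)CC4)ccn3c2CN2CCCC2)[c:4]([O-:7])c1.C[CH2:3][Br:9]>>COc1ccc(-c2nc3cc(N4CCN(C5CCCC5)CC4)ccn3c2CN2CCCC2)[c:4]([O:7][CH2:3]C)c1.[Br-:9]`, the forecaster pictured O7 attacking C3 from behind, with Br9 leaving on the opposite side. As drawn, from left to right, this step is a displacement of halide from an alkyl halide by an aryloxide. Let us read the drawing slowly. The substrate carries its formal negative charge on O7, and the bromoethane offers C3, bonded to Br9. O7-C3 forms and C3-Br9 breaks.

Now let us follow the forecaster's reasoning about the barrier. The forecaster reasoned that the charge on O7 would spread into the aryl ring. The forecaster judged this nucleophile considerably weaker than an alkoxide. The methyl group on C3 was thought to hinder the approach to some degree. The forecaster argued that lining up O7, C3 and Br9 would give up part of the attraction between the partners. The forecaster concluded that these three costs would fix the height of the barrier.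

The lengths came from a separate line of thought. The forecaster inferred a clearly exothermic step from bromide being a good leaving group. The forecaster expected a transition state between early and central. C3-Br9 should be clearly stretched there, and O7-C3 should remain well above its product value.

Now we can turn to the calculation, one item at a time, beginning with the height you asked about. The setting, unless another is named: electronic energy, OrbMol v2, the gas phase, with a barrier measured from the complex of the two partners. The level is a learned one: OrbMol v2, a neural network potential that copies ωB97M-V/def2-TZVPD; only one starting conformer was followed. The calculation arrives at a barrier of 13.5 kcal/mol. The blind forecast of 14.0 kcal/mol for the barrier was 0.5 kcal/mol too high, which counts as a hit.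

Next, what does the transition state look like? Bond orders are Wiberg bond orders from GFN2-xTB and charges are GFN2-xTB charges, on the potential's geometries. For the three bonds involved, the optimised geometry shows a bond order of 0.30 for O7-C3 at the transition state, a bond order of 0.52 for C3-Br9 and a bond order of 1.35 for C4-O7. As for the two partners, the substrate has given up charge at the transition state, and the bromoethane has taken up charge at the transition state.

That leaves your question about the lengths. Take the carbon-bromine bond now. The optimised structures give C3-Br9 measuring 1.99 Å at the reactant end of the path, and next comes C3-Br9 measuring 2.45 Å at the transition state. The forecast of 2.35 Å for C3-Br9 was 0.10 Å too short, which counts as a hit.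

Then we come to the carbon-oxygen bond, the one that forms. Here the calculation sets O7-C3 measuring 1.45 Å at the product end of the path beside O7-C3 measuring 2.12 Å at the transition state. The forecast of 2.00 Å for O7-C3 was 0.12 Å too short, which counts as a hit.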